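What sits on the reacting atoms, and what has to be known about them? The reaction as drawn is `CC(C)(C)[S@@:8](=[O:6])[S:7][CH2:2]C1CC1>>CC(C)(C)[S:8][OH:6].C1CC1[CH:2]=[S:7]`. On the left, S8 carries a tert-butyl group and the doubly bonded O6, and it is joined to S7. S7 is joined to C2, a methylene carbon that bears H2 and a cyclopropyl ring. Which bonds must change? H2-O6 forms, while H2-C2 and S7-S8 break. C2-S7 rises to a double bond, and S8-O6 drops to a single bond.

As drawn, from left to right, this step is a syn elimination of a thiosulfinate over five centres, giving a thiocarbonyl compound and a sulfenic acid.

At the saddle point the reacting atoms form a ring of five atoms. The saddle point and the minima on both sides were optimised at B3LYP-D3(BJ)/def2-SVP in the gas phase, and every other level is a single point on those geometries. Anyone handed one barrier for this step has to ask which level it belongs to. How high is the saddle point at each level, and how far apart do those numbers lie?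

Energies are given in electronic energy at B3LYP-D3(BJ)/def2-SVP in the gas phase and a barrier is counted from the reactant at its lowest located minimum, unless something else is named. The reference number for this step is a barrier of 18.6 kcal/mol at B3LYP-D3(BJ)/def2-SVP in the gas phase, in electronic energy, above the reactant at its lowest located minimum. Now take the levels one functional after another, one basis set after another. The first single point yields a barrier of 17.3 kcal/mol at B3LYP/def2-SVP//B3LYP-D3(BJ)/def2-SVP in the gas phase, in electronic energy, above the reactant at its lowest located minimum. What happens with the basis set changed? There the calculation returns a barrier of 24.9 kcal/mol at B3LYP-D3(BJ)/def2-TZVP//B3LYP-D3(BJ)/def2-SVP in the gas phase, in electronic energy, above the reactant at its lowest located minimum. What of another functional on the first basis set? That single point yields a barrier of 21.5 kcal/mol at ωB97X-D/def2-SVP//B3LYP-D3(BJ)/def2-SVP in the gas phase, in electronic energy, above the reactant at its lowest located minimum. The remaining question concerns one more functional, on the second basis set. Its single point comes out with a barrier of 28.4 kcal/mol at ωB97M-V/def2-TZVP//B3LYP-D3(BJ)/def2-SVP in the gas phase, in electronic energy, above the reactant at its lowest located minimum.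

How do the two sides of the drawn reaction stand to each other? The reference entry is a reaction energy of 16.1 kcal/mol at B3LYP-D3(BJ)/def2-SVP in the gas phase, in electronic energy, between the separate, relaxed molecules of the two sides. The first single point supplies a reaction energy of 7.2 kcal/mol at B3LYP/def2-SVP//B3LYP-D3(BJ)/def2-SVP in the gas phase, in electronic energy, between the separate, relaxed molecules of the two sides. Next in the same order stands a reaction energy of 20.5 kcal/mol at B3LYP-D3(BJ)/def2-TZVP//B3LYP-D3(BJ)/def2-SVP in the gas phase, in electronic energy, between the separate, relaxed molecules of the two sides. The third entry is a reaction energy of 12.8 kcal/mol at ωB97X-D/def2-SVP//B3LYP-D3(BJ)/def2-SVP in the gas phase, in electronic energy, between the separate, relaxed molecules of the two sides. The fourth is a reaction energy of 18.5 kcal/mol at ωB97M-V/def2-TZVP//B3LYP-D3(BJ)/def2-SVP in the gas phase, in electronic energy, between the separate, relaxed molecules of the two sides.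

What, then, separates each barrier from the one at the geometry's own level? The levels come in the same order as above.

With B3LYP-D3(BJ)/def2-SVP as the reference, B3LYP/def2-SVP//B3LYP-D3(BJ)/def2-SVP gives a barrier, counted from the reactant at its lowest located minimum, that is 1.3 kcal/mol lower, in electronic energy in the gas phase. The second basis set comes next. With B3LYP-D3(BJ)/def2-SVP as the reference, B3LYP-D3(BJ)/def2-TZVP//B3LYP-D3(BJ)/def2-SVP gives a barrier, counted from the reactant at its lowest located minimum, that is 6.3 kcal/mol higher, in electronic energy in the gas phase. Then comes the other functional on the first basis set. With B3LYP-D3(BJ)/def2-SVP as the reference, ωB97X-D/def2-SVP//B3LYP-D3(BJ)/def2-SVP gives a barrier, counted from the reactant at its lowest located minimum, that is 2.9 kcal/mol higher, in electronic energy in the gas phase. One level remains. With B3LYP-D3(BJ)/def2-SVP as the reference, ωB97M-V/def2-TZVP//B3LYP-D3(BJ)/def2-SVP gives a barrier, counted from the reactant at its lowest located minimum, that is 9.8 kcal/mol higher, in electronic energy in the gas phase.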